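Notes on one step, methanol plus an amidine aldehyde. Read the drawn structures before anything else. The reactant `[H]/N=[C:7](\[CH:4]=[O:6])[NH:8]C` has an aldehyde carbon C4, double-bonded to O6, sitting directly on C7. C7 is the amidine carbon: it carries an imine nitrogen with one hydrogen, and the amine nitrogen N8, which bears a methyl group and a hydrogen. The partner is `C[OH:1]`, with O1 holding a methyl group and H1. The product is one molecule, `[H]/N=[C:7](/[O:1]C)[CH:4]([OH:6])[NH:8]C`.

Setting the two sides next to each other gives the bookkeeping. C7-O1 forms, so the methoxy group sits on the imine carbon in the product. N8-C7 breaks and C4-N8 forms, so the methylamino group sits on the neighbouring carbon. O1-H1 breaks and O6-H1 forms, which turns the carbonyl oxygen into a hydroxyl group, and C4-O6 drops to a single bond. Three bonds form and two break. The reacting atoms form a ring of six atoms at the transition state.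

Questions to put to the saddle point: where does H1 sit between its two oxygens? How is N8 shared between C7 and C4? How far has the methoxy oxygen closed in on C7?

The saddle point and the energies are the RGD1 data set's: electronic energies at B3LYP-D3/TZVP in the gas phase, each side as the set optimised it, each molecule on its own. The set assigned the saddle point to this reaction with a trained classifier and reports no path followed from it at a DFT level. Bond orders (Wiberg, IAO basis) and IAO charges are ours, at B3LYP-D3(BJ)/def2-SVP on the set's geometries.

The optimised saddle point has lengths of 1.69 Å for C4-N8 and 1.03 Å for O6-H1 and 1.88 Å for C7-O1 and 1.57 Å for O1-H1 and 1.50 Å for N8-C7 at the transition state. For the proton, the bond orders give the shares: O1-H1 has made 80% of its change in bond order, and O6-H1 has made 80% of its change in bond order. On that pair, O1-H1 and O6-H1 are about equally far along at the transition state. The carbonyl it lands on shows a C4-O6 bond order of 1.22 at the transition state.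

Next, N8 between its two carbons. Here C4-N8 has made 67% of its change in bond order, whereas N8-C7 has made 32% of its change in bond order. In the direct comparison, C4-N8 is further along than N8-C7 at the transition state.

Then the methoxy oxygen at C7: C7-O1 has made 39% of its change in bond order at the transition state. Set against the proton it gives up, at the transition state, C7-O1 is less advanced than O1-H1.

How even is the whole set of changes? The calculation gives a synchronicity of 0.80 at the transition state, and on average the several forming and breaking bonds stand at 60% of their change in bond order at the transition state. As for which side the saddle point looks like, the transition state is central.

Now the energies. How high is the climb for a step that changes this many bonds in one ring? It comes out as a barrier above the separate reactants that comes to 55.4 kcal/mol. Comparing the two sides, the computed result is a -8.5 kcal/mol reaction energy. For the way back there is a reverse barrier of 63.9 kcal/mol above the product.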